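`O=[N+]([O-])c1cccc([N:6]=[N+:3]=[N-:7])c1.CO[CH:5]=[CH2:8]`

Take the ring of five reacting atoms at the saddle point: N6, N3, N7, C5 and C8. Here is the step it belongs to: `O=[N+]([O-])c1cccc([N:6]=[N+:3]=[N-:7])c1.CO[CH:5]=[CH2:8]>>CO[C@H:5]1[N:7]=[N:3][N:6](c2cccc([N+](=O)[O-])c2)[CH2:8]1`. As drawn, from left to right, this step is a 1,3-dipolar cycloaddition of an azide to an alkene.

Read the drawing with me. What sits on the nitrogen chain? N6 carries the aryl ring with its nitro group, N3 stands in the middle, and N7 is the free end. And the other molecule? C5 bears the methoxy group, and C8 is the methylene end. Which bonds must form? Two of them: N6-C8 and N7-C5. Meanwhile N6-N3 drops to a single bond, and C8-C5 drops to a single bond as well.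

What is still open? How high is the barrier, what is the reaction energy, and how far do these numbers differ from level to level? Keep those questions in mind as we go.

The saddle point and the minima on both sides were optimised at B3LYP-D3(BJ)/def2-SVP, and each further level you meet today is a single point on those geometries. The setting, unless another is named: electronic energy, B3LYP-D3(BJ)/def2-SVP, the gas phase, with a barrier measured from the separated molecules.

Where do we begin? With the level of the geometries, where the calculation gives a barrier that comes to 16.4 kcal/mol in electronic energy above the separated molecules at B3LYP-D3(BJ)/def2-SVP in the gas phase. Across the step, you find a -27.6 kcal/mol reaction energy in electronic energy between the separate, relaxed molecules of the two sides at B3LYP-D3(BJ)/def2-SVP in the gas phase.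

Now keep the functional and change the basis set. On those geometries you now get a barrier that comes to 19.5 kcal/mol in electronic energy above the separated molecules at B3LYP-D3(BJ)/def2-TZVP//B3LYP-D3(BJ)/def2-SVP in the gas phase. For the step as a whole, there is a -21.4 kcal/mol reaction energy in electronic energy between the separate, relaxed molecules of the two sides at B3LYP-D3(BJ)/def2-TZVP//B3LYP-D3(BJ)/def2-SVP in the gas phase. Going from B3LYP-D3(BJ)/def2-SVP to B3LYP-D3(BJ)/def2-TZVP//B3LYP-D3(BJ)/def2-SVP, in electronic energy in the gas phase, raises the barrier, counted from the separated molecules, by 3.1 kcal/mol.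

What about a third basis set, with that functional still in place? Here the computed barrier is a barrier that comes to 14.5 kcal/mol in electronic energy above the separated molecules at B3LYP-D3(BJ)/6-31G(d)//B3LYP-D3(BJ)/def2-SVP in the gas phase. The two sides of the step are separated by a -29.5 kcal/mol reaction energy in electronic energy between the separate, relaxed molecules of the two sides at B3LYP-D3(BJ)/6-31G(d)//B3LYP-D3(BJ)/def2-SVP in the gas phase. Going from B3LYP-D3(BJ)/def2-SVP to B3LYP-D3(BJ)/6-31G(d)//B3LYP-D3(BJ)/def2-SVP, in electronic energy in the gas phase, lowers the barrier, counted from the separated molecules, by 1.9 kcal/mol.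

Stay with that basis set and change the functional. You now read a barrier that comes to 20.1 kcal/mol in electronic energy above the separated molecules at B3LYP/6-31G(d)//B3LYP-D3(BJ)/def2-SVP in the gas phase. Alongside it stands a -24.2 kcal/mol reaction energy in electronic energy between the separate, relaxed molecules of the two sides at B3LYP/6-31G(d)//B3LYP-D3(BJ)/def2-SVP in the gas phase. Going from B3LYP-D3(BJ)/def2-SVP to B3LYP/6-31G(d)//B3LYP-D3(BJ)/def2-SVP, in electronic energy in the gas phase, raises the barrier, counted from the separated molecules, by 3.7 kcal/mol.

One more functional on that basis set, then. On the same geometries you meet a barrier that comes to 20.7 kcal/mol in electronic energy above the separated molecules at M06-2X/6-31G(d)//B3LYP-D3(BJ)/def2-SVP in the gas phase. With it comes a -34.4 kcal/mol reaction energy in electronic energy between the separate, relaxed molecules of the two sides at M06-2X/6-31G(d)//B3LYP-D3(BJ)/def2-SVP in the gas phase. Going from B3LYP-D3(BJ)/def2-SVP to M06-2X/6-31G(d)//B3LYP-D3(BJ)/def2-SVP, in electronic energy in the gas phase, raises the barrier, counted from the separated molecules, by 4.3 kcal/mol.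

The final level differs from the first in both functional and basis set. What does it give? The calculation arrives at a barrier that comes to 21.9 kcal/mol in electronic energy above the separated molecules at ωB97X-D/6-311+G(d,p)//B3LYP-D3(BJ)/def2-SVP in the gas phase. For the step as a whole, you have a -30.8 kcal/mol reaction energy in electronic energy between the separate, relaxed molecules of the two sides at ωB97X-D/6-311+G(d,p)//B3LYP-D3(BJ)/def2-SVP in the gas phase. Going from B3LYP-D3(BJ)/def2-SVP to ωB97X-D/6-311+G(d,p)//B3LYP-D3(BJ)/def2-SVP, in electronic energy in the gas phase, raises the barrier, counted from the separated molecules, by 5.5 kcal/mol.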